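`N#C[C:2]1(C#N)[CH2:1][N:3]1c1ccc(C(F)(F)F)cc1`

Study notes on one aziridine, for when I come back to it. The reactant is an aziridine: a three-membered ring of two carbons and one nitrogen. C2 is the ring carbon with two cyano groups on it and no hydrogen. C1, its neighbour in the ring, is a plain methylene with two hydrogens and nothing else. N3 closes the ring and carries a benzene ring, and that benzene ring has a trifluoromethyl group at the position opposite N3. So the substituents sit on two of the three ring atoms, C2 and N3, and C1 has none.

The step as drawn: `N#C[C:2]1(C#N)[CH2:1][N:3]1c1ccc(C(F)(F)F)cc1>>N#C[C-:2](C#N)[N+:3](c1ccc(C(F)(F)F)cc1)=[CH2:1]`.

As drawn, from left to right, this step is a ring opening of an aziridine to an azomethine ylide.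

Reading across the arrow, C2-C1 breaks and the ring is gone. N3-C1 rises to a double bond. The formal charges on the right are plus on N3 and minus on C2. The two cyano groups stay on C2, the benzene ring stays on N3, and C1 keeps its two hydrogens. What is open lies on the path between these two drawings.

For the numbers, energies are given in electronic energy at B3LYP-D3(BJ)/def2-SVP in the gas phase, unless something else is named, and a barrier is counted from the minimum at the reactant end of the path. Likewise, by bond order is meant the Wiberg bond order in the IAO basis. The path has a single stage.

The bond to follow is C2-C1, the ring bond that breaks. How long is it partway up the path, and how much bond order is left there? 28% into the stretch of the path in which the bonds change, the electronic energy at B3LYP-D3(BJ)/def2-SVP in the gas phase stands at 16.7 kcal/mol above the minimum at the reactant end of the path; C2-C1 is 1.77 Å long (bond order 0.77).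

Staying with C2-C1, at what point is it half changed? C2-C1 is half changed at 57% of the stretch of the path in which the bonds change.

Next comes the saddle point itself. Where does the transition state lie? The transition state comes at 64% of that stretch. Judged by how far the bond changes have come, the transition state is central.

How high is the barrier to reach it? The calculation gives a 25.0 kcal/mol barrier in electronic energy above the minimum at the reactant end of the path at B3LYP-D3(BJ)/def2-SVP in the gas phase. Right beside that stands a 33.2 kcal/mol barrier in electronic energy above the minimum at the reactant end of the path at ωB97M-V/def2-TZVP//B3LYP-D3(BJ)/def2-SVP in the gas phase.

How far apart are C2 and C1 at the transition state? 64% into the stretch of the path in which the bonds change, the electronic energy at B3LYP-D3(BJ)/def2-SVP in the gas phase stands at 25.0 kcal/mol above the minimum at the reactant end of the path; C2-C1 is 2.02 Å long (bond order 0.51).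

At 64% of that stretch the path is not yet at its end: the energy there lies 25.0 kcal/mol above the minimum at the product end of the path. The calculation finds a reaction energy of 0.0 kcal/mol in electronic energy between the minima at the two ends of the path at B3LYP-D3(BJ)/def2-SVP in the gas phase. This step's reaction energy is better taken from ωB97M-V/def2-TZVP, which on the same geometries gives +8.1 kcal/mol.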